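Question: for the ring closure `[H]/[N:8]=[C:7](N)\[CH:1]=[CH:2]/C>>C[CH:2]1[NH:8][C:7](N)=[CH:1]1`, how high is the barrier at the level of the geometries, and how does the number move when other levels are applied to those geometries?

Answer. Start with the groups as drawn in the reactant `[H]/[N:8]=[C:7](N)\[CH:1]=[CH:2]/C`. N8 is an imine nitrogen that bears one hydrogen and is doubly bonded to C7. C7 also carries an amino group and is singly bonded to C1. C1 is doubly bonded to C2, and C2 carries a methyl group. The product `C[CH:2]1[NH:8][C:7](N)=[CH:1]1` is a four-membered ring in which C2 is bonded to N8.

The bond changes can be read directly. C2-N8 forms. C1-C2 drops to a single bond. C7-C1 rises to a double bond. C7-N8 drops to a single bond, and N8 keeps its hydrogen. The amino group on C7 and the methyl group on C2 stay where they are. At the saddle point the reacting atoms C1, C2, N8 and C7 form a ring of four atoms.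

Three questions are open. What does the climb to this saddle point cost? What does each further level give for it? By what amount does each one shift the number?

A convention comes before any energy: the level is B3LYP-D3(BJ)/def2-SVP in the gas phase and the energies are given in electronic energy, unless something else is named; a barrier is counted from the minimum at the reactant end of the path. The other levels enter as single points on the optimised saddle point and minima.

For the climb itself, with the saddle point and the minima on both sides kept as optimised at B3LYP-D3(BJ)/def2-SVP, the barrier in electronic energy above the minimum at the reactant end of the path in the gas phase comes to 58.6 kcal/mol at B3LYP-D3(BJ)/def2-SVP, 58.8 kcal/mol at B3LYP/def2-SVP and 59.3 kcal/mol at ωB97M-V/def2-TZVP.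

Take the levels by name, beginning with the one that keeps the basis set of the geometries. Here going from B3LYP-D3(BJ)/def2-SVP to B3LYP/def2-SVP//B3LYP-D3(BJ)/def2-SVP, in electronic energy in the gas phase, moves the barrier, counted from the minimum at the reactant end of the path, by 0.2 kcal/mol, which counts as about the same.

Next comes the remaining level, and going from B3LYP-D3(BJ)/def2-SVP to ωB97M-V/def2-TZVP//B3LYP-D3(BJ)/def2-SVP, in electronic energy in the gas phase, moves the barrier, counted from the minimum at the reactant end of the path, by 0.7 kcal/mol, which counts as about the same.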